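On seeing the structures, the forecaster reasoned that the methoxy group on the vinyl carbon should ease this step. The step, with its reacting atoms labelled, is `CO[C:4]([O:2][C@@H:8](c1ccncc1)[CH:1]=[CH2:9])=[CH2:7]>>CO[C:4](=[O:2])[CH2:7][CH2:9]/[CH:1]=[CH:8]\c1ccncc1`. The step drawn here, read from left to right, is a Claisen-type [3,3]-sigmatropic rearrangement of an allyl vinyl or allyl aryl ether, sulfide or amine. The reactant `[CH2:9]=[CH:1][C@@H:8]([O:2][C:4](=[CH2:7])OC)c1ccncc1` has O2 bonded to both C4 and C8. C4 also bears the methoxy group and a double bond to C7. C8 also bears the pyridyl ring and C1, and C1 is double-bonded to C9. The chain C7, C4, O2, C8, C1, C9 runs over six atoms, and its two end carbons are the ones joined in the product `CO[C:4](=[O:2])[CH2:7][CH2:9]/[CH:1]=[CH:8]\c1ccncc1`. Read from the drawing, C7-C9 forms and O2-C8 breaks. C4-O2 rises to a double bond, C8-C1 rises to a double bond, C7-C4 drops to a single bond and C1-C9 drops to a single bond.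

The forecaster reasoned that the methoxy group would push electron density toward C7 and make that end more nucleophilic. It reasoned that the same group would stabilise the positive character developing at C4 as O2 took on carbonyl character. The forecaster expected this donor to loosen the breaking O2-C8 bond and to lower the barrier. The forecaster thought that the pyridyl ring on C8 would work in the same direction. It reasoned that C8 would acquire partial cationic and radical character on losing the oxygen. The ring should delocalise that character and should set up the conjugated double bond of the product. The forecaster concluded that two accelerating substituents on the two halves of the array would bring the barrier below that of the unsubstituted parent. It judged that both substituents would favour bond breaking over bond making. The forecaster pictured a rather loose and somewhat dissociative transition state. It expected the forming C7-C9 distance to be long and the breaking O2-C8 distance to be considerably stretched. The forecaster concluded that neither bond would be near completion and that the transition state would stand centrally between reactant and product.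

The question of height comes before that of shape. For the energies, unless something else is named, an energy here is a free energy (low modes after Grimme, 1 M) at ωB97M-V/def2-TZVP on geometries from B3LYP-D3(BJ)/def2-SVP in the gas phase and a barrier is counted from the reactant at its lowest located minimum. The calculation gives a barrier of 26.2 kcal/mol in free energy (low modes after Grimme, 1 M) above the reactant at its lowest located minimum at ωB97M-V/def2-TZVP//B3LYP-D3(BJ)/def2-SVP in the gas phase. The blind forecast of 23.0 kcal/mol for the barrier in free energy (low modes after Grimme, 1 M) above the reactant at its lowest located minimum at ωB97M-V/def2-TZVP//B3LYP-D3(BJ)/def2-SVP in the gas phase lies 3.2 kcal/mol under the calculated value. Between the two ends of the step stands a -35.5 kcal/mol reaction energy in free energy (low modes after Grimme, 1 M) between the reactant and the product, each at its lowest located minimum at ωB97M-V/def2-TZVP//B3LYP-D3(BJ)/def2-SVP in the gas phase.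

The geometry of the saddle point is the next matter. The reacting atoms at the transition state form a ring of six atoms in the chair shape. For the bond being made, the path closes with C7-C9 measuring 1.54 Å at the product end of the path, and the transition state has C7-C9 measuring 2.60 Å at the transition state. The forecast of 2.35 Å for C7-C9 is 0.25 Å shorter than the calculated value. For the bond being broken, the start of the path shows O2-C8 measuring 1.45 Å at the reactant end of the path, and the optimised structure at the transition state has O2-C8 measuring 1.86 Å at the transition state. The forecast of 2.15 Å for O2-C8 is 0.29 Å longer than the calculated value.

Lengths alone leave open how far each bond has travelled, and electronic measures speak to that. Bond orders are Wiberg bond orders in the IAO basis and charges are IAO charges, at B3LYP-D3(BJ)/def2-SVP. The two bonds marked by the drawing as made and broken show a bond order of 0.19 for C7-C9 at the transition state and a bond order of 0.48 for O2-C8. Two other bonds of the ring carry a bond order of 1.29 for C4-O2 and a bond order of 1.23 for C8-C1. The remaining two carry a bond order of 1.52 for C7-C4 and a bond order of 1.70 for C1-C9. On the oxygen of the breaking bond the calculation places -0.36 e on O2 at the reactant end of the path and -0.44 e on O2 at the transition state. Its carbon partner has 0.07 e on C8 at the reactant end of the path and 0.02 e on C8 at the transition state. Along the path the bonds change in one stage. C7-C9 has covered 19% of the way to its product bond order at the transition state, and O2-C8 has covered 47% of the way to its product bond order. O2-C8 is further along than C7-C9 at the transition state. On average the two forming and breaking bonds stand at 33% of their change in bond order at the transition state. The blind forecast that the transition state would be central does not hold: this is an early transition state.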